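In `C[N+:7](C)([CH2:2][CH3:1])[CH-:6][c:4]1ccccn1>>[CH2:1]=[CH2:2].C[N:7](C)[CH2:6][c:4]1ccccn1`, which bonds are made and which are broken?

H1-C6 has to be made, while H1-C1 and C2-N7 have to be broken. The step drawn here, read from left to right, is an alpha',beta elimination of a free ammonium ylide over five centres, the ylide carbon taking the beta hydrogen, giving an alkene and a tertiary amine. In the reactant, N7 carries the positive formal charge and bears four carbon substituents: two methyl groups, the ethyl group through C2, and C6. C6 carries the negative formal charge, bears one hydrogen and is joined to C4. C4 is a carbon of a six-membered pyridine ring, directly next to the ring nitrogen. C1 is the methyl end of the ethyl group, and H1 is one of its three hydrogens. H1 passes from C1 to C6. Ethene is the product that holds C1 and C2, and C1-C2 rises to a double bond there. The other product is neutral: N7 is now a tertiary amine nitrogen bearing two methyl groups and C6. C6 is a methylene carbon between N7 and the pyridine ring, and H1 is one of its two hydrogens.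

The zero of every barrier is the reactant at its lowest located minimum; the structures are the gas-phase ones throughout, and a solvent model is laid on them in single-point calculations; every barrier here is an electronic energy at B3LYP-D3(BJ)/def2-SVP. In the gas phase this step's barrier is 17.4 kcal/mol; in a conductor-like polarizable continuum model of toluene it is 20.2 kcal/mol; the shift with the change of medium is +2.8 kcal/mol. With 35 steps of this class counted, the same change of medium shifts the barrier by +3.4 kcal/mol in the median, and by +2.4 kcal/mol to +4.3 kcal/mol in eight of ten; this step belongs to those counted and lies within that span. Turning to a further step of this class, the estimate of the barrier in the conductor-like model of toluene is the value in the gas phase plus 3.4 kcal/mol, in most cases within 1.0 kcal/mol, the span's greatest distance from the median; the margin takes up the spread of the shift: how near a continuum model comes to a real solvent is another matter. With this step's own numbers the rule reads 17.4 kcal/mol plus 3.4 kcal/mol, or 20.8 kcal/mol; computed in the conductor-like model of toluene, the barrier is 20.2 kcal/mol, a distance of 0.6 kcal/mol, inside the margin; the barrier in the gas phase, left as it is, lies 2.8 kcal/mol from the value computed in the conductor-like model of toluene.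

How often such an estimate holds was counted on some computed cases of the class; for further cases it may hold less often.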